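Here is the step on the board, and with it the two bonds we care about: `CCO/N=C1\CCN(c2c(F)cc3c(=O)c([C:5](=O)[O-:6])cn(C4CC4)c3c2F)C[C@]1(C)CNC.[CH3:3][Br:7]>>CCO/N=C1\CCN(c2c(F)cc3c(=O)c([C:5](=O)[O:6][CH3:3])cn(C4CC4)c3c2F)C[C@]1(C)CNC.[Br-:7]`. O6-C3 forms and C3-Br7 breaks. In the reactants the carboxylate carbon C5 holds O6, which carries the negative charge, and C3 is the methyl carbon bonded to Br7. In the products O6 and C3 are bonded, C5 belongs to a methyl ester, and Br7 stands alone as bromide with the negative charge. The step drawn here, read from left to right, is a displacement of halide from an alkyl halide by a carboxylate.

What do we mean when we say the barrier of this step? How high is it, in which kind of energy, and counted from where? Let us fix our terms before any number goes up: unless something else is named, barriers are counted from the separated molecules and given in electronic energy, in the gas phase, from OrbMol v2. OrbMol v2 mimics ωB97M-V/def2-TZVPD; it is a neural network potential and no DFT calculation; only one starting conformer was followed.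

We take the kinds of energy in turn, beginning with the bare electronic energy. Here the step has a 2.0 kcal/mol barrier, in electronic energy, above the separated molecules. What does free energy do to that number? The step now shows a 14.8 kcal/mol barrier, in free energy (low modes after Grimme, 1 atm), above the separated molecules. Free energy (low modes after Grimme, 1 atm) in place of electronic energy raises the barrier, counted from the separated molecules, by 12.8 kcal/mol.

Then there is the standard state. The standard state of a free energy for dissolved species is the reference concentration at which each species is taken to be present when that free energy is quoted. With that reference in place, the step shows a 12.9 kcal/mol barrier, in free energy (low modes after Grimme, 1 M), above the separated molecules.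

Now the zero. Two partners offer two choices: apart from each other, or gathered as a pair. How far apart do these two zeros lie? Counted from the complex of the two partners the barrier in electronic energy is 11.9 kcal/mol higher than counted from the separated molecules. Counted that way, the step has a 13.9 kcal/mol barrier, in electronic energy, above the complex of the two partners. Its free-energy counterpart is a 15.5 kcal/mol barrier, in free energy (low modes after Grimme, 1 atm), above the complex of the two partners.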